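Take `Cl[C:1]1=[CH:6]C[CH:4]=[CH:2]1.C[CH:9]=[O:5]>>C[C@H:9]1[C@@H:4]2C[C@@H:6]([C:1](Cl)=[CH:2]2)[O:5]1` and name the bonds that have to be made, C4-C9 and C6-O5, and ask which bonds have to be broken outright: the drawing shows none, and the remaining changes are changes of order.

As drawn, from left to right, this step is a hetero-Diels-Alder reaction of a diene with a heterodienophile.

What are the two molecules, then? You have `Cl[C:1]1=[CH:6]C[CH:4]=[CH:2]1`, a cyclopentadiene carrying one chlorine, and `C[CH:9]=[O:5]`, acetaldehyde. Walk around the five-membered ring of the first: C1, C6, a methylene carbon, C4 and C2. As drawn, it has double bonds at C1-C6 and C4-C2, linked by the single bond C2-C1. The chlorine stands on C1, an inner carbon of the diene, and the other inner carbon, C2, bears a hydrogen. The diene ends are C6 and C4; each bears one hydrogen, and the methylene carbon joins them. In the aldehyde, C9 bears a methyl group and a hydrogen and is doubly bonded to O5.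

Which end meets which? C4 bonds to C9, and C6 bonds to O5, so the oxygen arrives at the diene end next to the chlorine-bearing carbon. C1-C6, C4-C2 and C9-O5 each drop to a single bond, and C2-C1 rises to a double bond. In the transition state the reacting atoms form a ring of six atoms, and the shape is endo.

What is new in `C[C@@H:9]1[O:5][C@H:6]2C[C@@H:4]1[CH:2]=[C:1]2Cl`? A ring runs through C4, C9, O5, C6, C1 and C2, and the methylene carbon now bridges C4 and C6. The chlorine now stands on an alkene carbon.

Barriers from the separated molecules, in electronic energy, in the gas phase, on geometries optimised at B3LYP-D3(BJ)/def2-SVP.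

+3.7 kcal/mol: by so much this step's barrier moves from B3LYP-D3(BJ)/def2-SVP, 19.1 kcal/mol, to B3LYP-D3(BJ)/def2-TZVP, 22.8 kcal/mol.

Among the 638 steps of its class computed alike the median move is +3.9 kcal/mol; between +3.0 kcal/mol and +4.9 kcal/mol lie eight of ten: this step lies inside that span.

The barrier at B3LYP-D3(BJ)/def2-SVP with the class's median added came within 1.0 kcal/mol of the barrier at B3LYP-D3(BJ)/def2-TZVP in eight of ten or more of these steps: allow for as much on a next step of the class.

On this step itself 19.1 kcal/mol with the median added gives 23.0 kcal/mol, 0.2 kcal/mol from the 22.8 kcal/mol at B3LYP-D3(BJ)/def2-TZVP: within that allowance.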